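A student asks: when these two molecules meet, which carbon of the triple bond ends up on which end of the other partner, and how high is the barrier each way?

Start with the molecules as drawn, `CCC(=O)[N-:5][N+:8](C)=[CH2:6]` and `COC[C:4]#[CH:1]`. In the first, N5 bears a negative formal charge and the propionyl group. N8, next to it, bears a positive formal charge and a methyl group, and it is double-bonded to C6, a bare methylene end. In the second, the triple bond runs between C1, which carries one hydrogen, and C4, which carries the methoxymethyl group. So the whole question is which alkyne carbon meets N5 and which meets C6.

There are two answers, and each makes two new bonds. The path named substituted carbon at nitrogen is `CCC(=O)[N-:5][N+:8](C)=[CH2:6].COC[C:4]#[CH:1]>>CCC(=O)[N:5]1[N:8](C)[CH2:6][CH:1]=[C:4]1COC`: C6-C1 forms and N5-C4 forms. That puts the methoxymethyl group on the ring carbon bonded to N5. The path named substituted carbon at carbon is `CCC(=O)[N-:5][N+:8](C)=[CH2:6].COC[C:4]#[CH:1]>>CCC(=O)[N:5]1[N:8](C)[CH2:6][C:4](COC)=[CH:1]1`: C6-C4 forms and N5-C1 forms. That puts the methoxymethyl group on the ring carbon bonded to C6. Both products hold a five-membered ring, and in both C6-N8 drops to a single bond and C1-C4 drops to a double bond.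

What would one expect from the structures alone? The forecaster reasoned that N5 would be the nucleophilic end and that C6 would be the electrophilic end. It reasoned that the alkyne would be only weakly polarised. The forecaster thought that C1 would be the carbon most willing to accept a nucleophile, and that C4 would best bear developing positive character. Matching the ends that way would join N5 to C1 and C6 to C4. The forecaster argued that the propionyl group and the methoxymethyl group would get in each other's way on the other path. The forecaster expected that the substituted carbon at carbon path would have the lower barrier.

The setting, unless another is named: electronic energy, ωB97M-V/def2-TZVP//B3LYP-D3(BJ)/def2-SVP, the gas phase, with a barrier measured from the separated molecules. The blind forecast that the substituted carbon at carbon path would have the lower barrier does not hold: the barrier in electronic energy above the separated molecules at ωB97M-V/def2-TZVP//B3LYP-D3(BJ)/def2-SVP in the gas phase on the substituted carbon at carbon path, 12.5 kcal/mol, and that on the substituted carbon at nitrogen path, 11.6 kcal/mol, are about the same.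

Now to the saddle points, where the forming bonds can be measured. One optimised structure has C6-C1 at 2.16 Å and N5-C4 at 2.42 Å at the transition state of the substituted carbon at nitrogen path. The other has C6-C4 at 2.30 Å and N5-C1 at 2.27 Å at the transition state of the substituted carbon at carbon path.

Distances alone leave open how much of each bond is there. For that measure, the bond orders are of Wiberg's kind, in the IAO basis, at B3LYP-D3(BJ)/def2-SVP. Taking the structure where C4 meets N5, C6-C1 stands at 33% of its change in bond order at the transition state of the substituted carbon at nitrogen path, and N5-C4 stands at 20% of its change in bond order. Across the fork, C6-C4 stands at 26% of its change in bond order at the transition state of the substituted carbon at carbon path, and N5-C1 stands at 22% of its change in bond order. At the transition state of the substituted carbon at carbon path, C6-C4 and N5-C1 are about equally far along.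

Where do the saddle points sit along their paths? The transition state is early in both paths.

Back to your question about height, with the two paths set side by side: the barrier in electronic energy above the separated molecules at ωB97M-V/def2-TZVP//B3LYP-D3(BJ)/def2-SVP in the gas phase of the substituted carbon at nitrogen path and that of the substituted carbon at carbon path lie 0.9 kcal/mol apart, which counts as about the same. The substituted carbon at nitrogen path and the substituted carbon at carbon path lie too close to name a winner.

A second pair of barriers comes from the geometry optimisation itself: the barrier in electronic energy above the separated molecules at B3LYP-D3(BJ)/def2-SVP in the gas phase on the substituted carbon at carbon path, 7.7 kcal/mol, is higher than that on the substituted carbon at nitrogen path, 6.4 kcal/mol.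

And what of the two products? The reaction energy in electronic energy between the separate, relaxed molecules of the two sides at ωB97M-V/def2-TZVP//B3LYP-D3(BJ)/def2-SVP in the gas phase on the substituted carbon at carbon path, -65.3 kcal/mol, and that on the substituted carbon at nitrogen path, -65.4 kcal/mol, are about the same.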